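`C[CH:1]1[O:4][CH:9](C)[O:5]1`

Two bonds have to go: C1-O4 breaks and C9-O5 breaks. Nothing new forms. I start from `C[CH:1]1[O:4][CH:9](C)[O:5]1`, a ring of two carbons and two oxygens, with a methyl group on each carbon. C1 is bonded to O4 and to O5. C9 is bonded to the same two oxygens.

I cut the ring across. C1 keeps O5. C9 keeps O4. The bond C1-O5 rises to a double bond. The bond C9-O4 rises to a double bond as well. What falls out is `CC=O` and a second copy of it, `CC=O`. One molecule becomes two. The whole step is `C[CH:1]1[O:4][CH:9](C)[O:5]1>>C[CH:1]=[O:5].C[CH:9]=[O:4]`.

At the saddle point the reacting atoms C1, O4, C9 and O5 form a ring of four atoms. I take that as given and move on.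

Now I need an energy, so I fix my convention: unless something else is named, an energy here is an electronic energy at B3LYP-D3(BJ)/def2-SVP in the gas phase, and a barrier is counted from the minimum at the reactant end of the path. The saddle point and the minima on both sides were optimised at B3LYP-D3(BJ)/def2-SVP. Every other level is a single point on those geometries.

How high is the climb out of the reactant minimum? The calculation gives a 36.9 kcal/mol barrier in electronic energy above the minimum at the reactant end of the path at B3LYP-D3(BJ)/def2-SVP in the gas phase. Where does the path end? For that the calculation gives a reaction energy in electronic energy between the minima at the two ends of the path at B3LYP-D3(BJ)/def2-SVP in the gas phase that comes to -7.4 kcal/mol.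

What is open now? How much does the barrier move when the level changes? Which way does it move? Does the reaction energy move too?

I go through the other levels one by one. For the climb the calculation gives a 41.0 kcal/mol barrier in electronic energy above the minimum at the reactant end of the path at M06-2X/def2-TZVP//B3LYP-D3(BJ)/def2-SVP in the gas phase. As for the shift, going from B3LYP-D3(BJ)/def2-SVP to M06-2X/def2-TZVP//B3LYP-D3(BJ)/def2-SVP, in electronic energy in the gas phase, raises the barrier, counted from the minimum at the reactant end of the path, by 4.1 kcal/mol. For the two ends of the path the calculation gives a reaction energy in electronic energy between the minima at the two ends of the path at M06-2X/def2-TZVP//B3LYP-D3(BJ)/def2-SVP in the gas phase that comes to -1.6 kcal/mol.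

Then the remaining one. I begin with the ends of the path this time, and the calculation gives a reaction energy in electronic energy between the minima at the two ends of the path at ωB97M-V/def2-TZVP//B3LYP-D3(BJ)/def2-SVP in the gas phase that comes to -3.4 kcal/mol. For the climb it gives a 37.6 kcal/mol barrier in electronic energy above the minimum at the reactant end of the path at ωB97M-V/def2-TZVP//B3LYP-D3(BJ)/def2-SVP in the gas phase. As for the shift, going from B3LYP-D3(BJ)/def2-SVP to ωB97M-V/def2-TZVP//B3LYP-D3(BJ)/def2-SVP, in electronic energy in the gas phase, moves the barrier, counted from the minimum at the reactant end of the path, by 0.7 kcal/mol, which counts as about the same.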